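The forecaster pictured a four-centre group transfer on seeing `CN(N)N` and `NC=O`. The drawn structures, `N[N:5](N)[CH3:6].N[CH:9]=[O:1]>>N[CH:9]([O:1][CH3:6])[N:5](N)N`, fix what changes: N5-C9 forms, C6-O1 forms, C6-N5 breaks, and the single product is `[CH3:6][O:1][CH:9](N)[N:5](N)N`. The four reacting atoms, N5, C6, O1 and C9, make a ring at the transition state.

The forecaster reasoned that a methyl group handed from nitrogen to oxygen inside so small a ring should be costly. It reasoned that neither heteroatom could approach the methyl carbon along a collinear line while the nitrogen also reached for the carbonyl carbon. The substituents were expected to help only slightly. The forecaster thought that the two amino groups on the central nitrogen would make it nucleophilic. It reasoned that the amino group on the carbonyl carbon would make the oxygen willing to accept the methyl group, but that the same group would make the carbonyl carbon a poorer target. The barrier was therefore expected to be that of a demanding four-centre methyl transfer. For the geometry, the forecaster pictured a methyl group caught between its two heteroatoms, so that the forming bond to oxygen should be long. The forming bond from nitrogen to the carbonyl carbon was expected to be somewhat shorter, since the forecaster judged that addition to be more advanced. The forecaster assumed that the two sides would lie close in energy, so that nothing should pull the transition state toward either side.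

The RGD1 data set gives the saddle point and the energies: electronic energies at B3LYP-D3/TZVP in the gas phase, each side as the set optimised it, each molecule on its own. Ours, on the set's geometries, are the bond orders (Wiberg, IAO basis) and the IAO charges, at B3LYP-D3(BJ)/def2-SVP. The set assigned the saddle point to this reaction with a trained classifier, and it reports no path followed from it at a DFT level.

At the saddle point the calculation gives 1.55 Å for N5-C9 and 2.11 Å for C6-O1 and 2.14 Å for C6-N5 at the transition state. The bond orders describe the same picture, with N5-C9 with a bond order of 0.81, C6-O1 with a bond order of 0.41 and C6-N5 with a bond order of 0.41. The carbonyl bond is part of the ring, and the calculation gives C9-O1 with a bond order of 1.18. On how far each forming bond has come: N5-C9 stands at 82% of its change in bond order, and C6-O1 stands at 42% of its change in bond order. For the breaking bond, C6-N5 stands at 59% of its change in bond order. Over all of them, the three forming and breaking bonds have made 61% of their change in bond order on average. The calculation also gives a synchronicity of 0.83 at the transition state.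

The energies come next. The calculation gives a barrier of 70.4 kcal/mol above the separate reactants. Between the two sides it gives a reaction energy that comes to 10.1 kcal/mol. At this level, the calculation puts the product higher, relative to the separate reactants, than the forecaster had assumed. For the back reaction it gives a 60.3 kcal/mol reverse barrier above the product.

The verdicts can now be taken item by item. On the height of the barrier: the blind forecast of 48.0 kcal/mol for the barrier came out 22.4 kcal/mol too low. On the bond from nitrogen to the carbonyl carbon: the blind forecast of 1.98 Å for N5-C9 at the transition state came out 0.43 Å too long. On the bond from the methyl carbon to oxygen: the forecast of 2.08 Å for C6-O1 came out 0.03 Å too short, which counts as a hit. On the position of the saddle point: the blind forecast that the transition state would be central does not hold: the saddle point is late.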